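Both reactants, `C[C@H:8]1[CH:2]=[C:9](C[Si](C)(C)C)[O:4]1` and `C[C@H:8]1[CH:2]=[C:9](C(=O)C(F)(F)F)[O:4]1`, are drawn with a four-membered ring of three carbons and one oxygen, and both carry a methyl group on the saturated ring carbon. That carbon is C8, and O4-C8 is the bond that breaks. C9, bonded to O4 and doubly bonded to C2, carries the one group that differs: a (trimethylsilyl)methyl group in one member, a trifluoroacetyl group in the other. C9 is itself a reacting atom: O4-C9 rises to a double bond and C9-C2 drops to a single bond, while C2-C8 rises to a double bond.

The drawings leave one question open: what does the group on C9 do to the barrier? The forecaster reasoned that C9 would move toward carbonyl character on opening and that a group feeding electron density toward C9 would ease this. It expected the carbon-silicon bond of the (trimethylsilyl)methyl group to do that, destabilising the reactant and aiding the transition state. The trifluoroacetyl group should do the opposite. The forecaster pictured its conjugation with the ring double bond as stabilising the reactant, and it expected that conjugation to be lost on the way to the transition state. The same group would also drain electron density from C9 just as that carbon had to take up the oxygen lone pair. The forecaster concluded that the (trimethylsilyl)methyl member would have the lower barrier and that the gap would run to a definite figure.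

Energies are given in electronic energy at ωB97M-V/def2-TZVP//B3LYP-D3(BJ)/def2-SVP in the gas phase, unless something else is named, and a barrier is counted from the reactant at its lowest located minimum. The blind forecast that the (trimethylsilyl)methyl member would have the lower barrier holds: the barrier in electronic energy above the reactant at its lowest located minimum at ωB97M-V/def2-TZVP//B3LYP-D3(BJ)/def2-SVP in the gas phase for the trifluoroacetyl member, 26.3 kcal/mol, is higher than that for the (trimethylsilyl)methyl member, 25.0 kcal/mol. How wide is the gap? The barrier in electronic energy above the reactant at its lowest located minimum at ωB97M-V/def2-TZVP//B3LYP-D3(BJ)/def2-SVP in the gas phase of the trifluoroacetyl member lies 1.3 kcal/mol above that of the (trimethylsilyl)methyl member. On its size, the blind forecast of 4.0 kcal/mol for the gap by which the (trimethylsilyl)methyl member would lie below the other, both barriers taken in electronic energy above the reactant at its lowest located minimum at ωB97M-V/def2-TZVP//B3LYP-D3(BJ)/def2-SVP in the gas phase, came out 2.7 kcal/mol too large.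

A sceptic then turns to the saddle points. C9 is joined to O4, and O4 is one end of the bond that breaks. How long is O4-C8 at each saddle point? O4-C8 at the transition state of the (trimethylsilyl)methyl member, 1.96 Å, and that bond at the transition state of the trifluoroacetyl member, 1.98 Å, are about the same.

The breaking bond is one of four that change. Bond orders are Wiberg bond orders in the IAO basis, at B3LYP-D3(BJ)/def2-SVP. Where do the saddle points stand along the path? The transition state is central in both members.

And where does each step end? The reaction energy in electronic energy between the separate, relaxed molecules of the two sides at ωB97M-V/def2-TZVP//B3LYP-D3(BJ)/def2-SVP in the gas phase for the trifluoroacetyl member, -21.6 kcal/mol, is higher than that for the (trimethylsilyl)methyl member, -24.9 kcal/mol.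

One check remains: the barriers at the level used for the geometries. The barrier in electronic energy above the reactant at its lowest located minimum at B3LYP-D3(BJ)/def2-SVP in the gas phase for the (trimethylsilyl)methyl member, 22.3 kcal/mol, is lower than that for the trifluoroacetyl member, 23.4 kcal/mol.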